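`C[C@H:2]1[CH:5]=[C:3](C=O)[CH2:7][C:1]1=[O:6]`

The reaction as drawn carries a methyl group on C2 and a formyl group on C3: `C[C@H:2]1[CH:5]=[C:3](C=O)[CH2:7][C:1]1=[O:6]>>C/[CH:2]=[CH:5]\[C:3](C=O)=[CH2:7].[C-:1]#[O+:6]`. The step drawn here, read from left to right, is a cheletropic loss of carbon monoxide from a cyclic ketone to a diene.

What stands on each side? The reactant `C[C@H:2]1[CH:5]=[C:3](C=O)[CH2:7][C:1]1=[O:6]` is a ketone with a five-membered ring and a double bond in that ring. Its carbonyl carbon C1 holds O6 and is flanked by C2, which also bears one hydrogen, and by the methylene carbon C7. On the product side stand the diene `C=C(C=O)/C=C\C` and carbon monoxide `[C-]#[O+]`.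

Which bonds are gone? C2-C1 and C7-C1 break, and C1 leaves with O6 still attached.

Which bonds are new? C2-C5 rises to a double bond, drawn cis, with the methyl group and C3 on one side. C3-C7 rises to a double bond, with C7 as a methylene end. C5-C3 drops to a single bond. In carbon monoxide, C1-O6 is drawn triple, with a negative formal charge on C1 and a positive one on O6.

By reaction energy is meant the difference between the separate, relaxed molecules of the two sides; both levels are run on one set of geometries, from B3LYP-D3(BJ)/def2-SVP; the comparison is of electronic energies in the gas phase. This step's reaction energy is 27.8 kcal/mol at B3LYP/def2-SVP and 31.2 kcal/mol at B3LYP-D3(BJ)/def2-SVP; that is a shift of +3.4 kcal/mol. Within the class, over 454 counted steps, the shift has its median at +3.7 kcal/mol; +2.7 kcal/mol to +4.2 kcal/mol holds eight of ten; this step, one of those counted, lies inside that span. For a further step of this class, the estimate of the reaction energy at B3LYP-D3(BJ)/def2-SVP is the value at B3LYP/def2-SVP plus 3.7 kcal/mol, allowing 1.0 kcal/mol, that span's farthest reach from its median; such a margin covers the move from one level to the other and says nothing of the error left at the second. This step by the rule: 27.8 kcal/mol plus 3.7 kcal/mol comes to 31.5 kcal/mol; the calculation at B3LYP-D3(BJ)/def2-SVP has 31.2 kcal/mol, a gap of 0.3 kcal/mol, inside the margin. This step's reaction energy is better taken from ωB97M-V/def2-TZVP, which on the same geometries gives +26.5 kcal/mol.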